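`C/[C:6](O)=[C:9](/O)[C:5](=[O:4])[NH2:1]>>C[C@@:6](O)([C:9](O)=[C:5]=[O:4])[NH2:1]`

Of the two carbons of the enediol double bond, the one bearing the methyl group and the one next to the amide carbonyl, whose charge changes most toward the negative side on the way to the transition state?

As drawn, the starting material is a primary amide attached to an enediol that ends in a methyl group. The amino group leaves the carbonyl carbon and lands on the methyl-bearing carbon, giving a hydroxyketene with an amino alcohol carbon beside it. C6-N1 forms and C5-N1 breaks.

In e, and in the order reactant end of the path, transition state, product end, the labelled atoms bear these IAO charges, at B3LYP-D3(BJ)/def2-SVP: C6 0.17, 0.34, 0.32; C9 0.08, -0.05, -0.01; C5 0.40, 0.32, 0.38; N1 -0.49, -0.43, -0.54; O4 -0.49, -0.51, -0.27.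

C9 is the hydroxyl-bearing carbon in the middle of the chain, joined on one side to the amide carbonyl carbon and on the other to the methyl-bearing carbon; among the labelled atoms C9 has become more negative by 0.13 e on the way to the transition state, more than any other. C6 is its neighbour, the carbon with the methyl and hydroxyl groups that receives the nitrogen, and among the labelled atoms C6 has become more positive by 0.17 e on the way to the transition state, more than any other. By the transition state about half of the shift in charge on the labelled atoms has taken place.

Once more in the order reactant end of the path, transition state, product end, the bonds that change have these Wiberg orders (IAO basis, at B3LYP-D3(BJ)/def2-SVP): C6-N1 0.02, 0.48, 1.03; C5-N1 1.19, 0.82, 0.03; C9-C6 1.60, 1.10, 0.94; C9-C5 1.02, 1.35, 1.63; C5-O4 1.64, 1.64, 2.04.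

The nitrogen N1 is held between the carbon it leaves and the carbon it joins, closing a four-membered ring with C5, C9 and C6, and at the transition state the bonds that form or break have gone through about the same share of their change in bond order: 32% to 45%. The Wiberg orders of an atom's own changing bonds, summed at the reactant end of the path, then at the transition state, then at the product end: C9 (C9-C6 and C9-C5): 2.62, 2.45, 2.57, with its lowest value at the transition state; C6 (C6-N1 and C9-C6): 1.62, 1.58, 1.97, with a value at the transition state that is neither its lowest nor its highest by as much as 0.10.

For this migration of the amino group from C5 to C6 the calculation gives a barrier in electronic energy above the minimum at the reactant end of the path at ωB97M-V/def2-TZVP//B3LYP-D3(BJ)/def2-SVP in the gas phase that comes to 54.7 kcal/mol.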